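I start with what is drawn. One molecule is `C=C/[CH:4]=[N+:6](\C)[CH2-:8]`. N6 carries a methyl group and a positive formal charge. On one side of it sits C4, which bears a vinyl group. On the other side sits C8, a methylene end with the negative formal charge. The other molecule is `C[C:2]#[CH:9]`. C2 carries a methyl group, C9 carries only a hydrogen, and a triple bond joins them.

Now I look at the product, `C=C[C@H:4]1[N:6](C)[CH2:8][C:2](C)=[CH:9]1`. C4 is bonded to C9 there. C8 is bonded to C2. So two new bonds are needed: C4-C9 forms and C8-C2 forms. Nothing breaks outright. C4-N6 drops to a single bond, and C2-C9 drops to a double bond. The vinyl group stays on C4, untouched. The methyl group of the alkyne ends up next to the methylene carbon C8. At the saddle point the reacting atoms C4, N6, C8, C2 and C9 form a ring of five atoms.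

The saddle point and the minima on both sides were optimised at B3LYP-D3(BJ)/def2-SVP. Every other level is a single point on those geometries. My questions are these. How high is the barrier at the geometry's own level? What does each other level give for it? How much energy does the reaction set free?

I fix the convention before any energy: what follows is electronic energy at B3LYP-D3(BJ)/def2-SVP in the gas phase wherever nothing else is named, with each barrier counted from the separated molecules.

At the level of the geometry I find a 0.5 kcal/mol barrier in electronic energy above the separated molecules at B3LYP-D3(BJ)/def2-SVP in the gas phase. Beside it stands a reaction energy in electronic energy between the separate, relaxed molecules of the two sides at B3LYP-D3(BJ)/def2-SVP in the gas phase that comes to -76.5 kcal/mol.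

I take away the dispersion term and keep all else. The answer is a 7.4 kcal/mol barrier in electronic energy above the separated molecules at B3LYP/def2-SVP//B3LYP-D3(BJ)/def2-SVP in the gas phase. Put as a shift, at B3LYP-D3(BJ)/def2-SVP, in electronic energy, the D3(BJ) dispersion term lowers the barrier, counted from the separated molecules, by 6.9 kcal/mol.

I stay with this basis set and go on to the next name. On the same geometries I get a 1.7 kcal/mol barrier in electronic energy above the separated molecules at ωB97X-D/def2-SVP//B3LYP-D3(BJ)/def2-SVP in the gas phase. Against the starting level, in electronic energy in the gas phase, the change from B3LYP-D3(BJ)/def2-SVP to ωB97X-D/def2-SVP//B3LYP-D3(BJ)/def2-SVP raises the barrier, counted from the separated molecules, by 1.2 kcal/mol.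

Now the three levels with the other basis set. I begin with a 1.1 kcal/mol barrier in electronic energy above the separated molecules at PBE0-D3(BJ)/def2-TZVP//B3LYP-D3(BJ)/def2-SVP in the gas phase. Here, in electronic energy in the gas phase, the change from B3LYP-D3(BJ)/def2-SVP to PBE0-D3(BJ)/def2-TZVP//B3LYP-D3(BJ)/def2-SVP moves the barrier, counted from the separated molecules, by 0.6 kcal/mol, which counts as about the same.

Next comes a 2.9 kcal/mol barrier in electronic energy above the separated molecules at M06-2X/def2-TZVP//B3LYP-D3(BJ)/def2-SVP in the gas phase. For this one, in electronic energy in the gas phase, the change from B3LYP-D3(BJ)/def2-SVP to M06-2X/def2-TZVP//B3LYP-D3(BJ)/def2-SVP raises the barrier, counted from the separated molecules, by 2.4 kcal/mol.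

One level is left, and the calculation returns a 2.2 kcal/mol barrier in electronic energy above the separated molecules at ωB97M-V/def2-TZVP//B3LYP-D3(BJ)/def2-SVP in the gas phase. To close the round, in electronic energy in the gas phase, the change from B3LYP-D3(BJ)/def2-SVP to ωB97M-V/def2-TZVP//B3LYP-D3(BJ)/def2-SVP raises the barrier, counted from the separated molecules, by 1.7 kcal/mol.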